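How far does the barrier move when the group on the methylene carbon beside a triple bond is changed across five members, and which other quantity changes along with it?

Take the 3-methoxyphenyl member as drawn: `[N-:9]=[N+:7]=[O:4].COc1cccc(C[C:5]#[CH:8])c1>>COc1cccc(C[c:5]2[n:9][n:7][o:4][cH:8]2)c1`. One reactant, `[N-:9]=[N+:7]=[O:4]`, is a chain of three atoms, with O4 at one end, N7 in the middle and N9 at the other end. The other reactant, `COc1cccc(C[C:5]#[CH:8])c1`, holds the triple bond between C5 and C8. C8 is the terminal carbon and carries a hydrogen, while C5 carries the methylene carbon. Two bonds form, O4-C8 and N9-C5. Each end of the chain attaches to one carbon of the triple bond, and a ring closes that contains O4, N7, N9, C5 and C8. In the product, `COc1cccc(C[c:5]2[n:9][n:7][o:4][cH:8]2)c1`, C8 keeps its hydrogen and C5 keeps the methylene carbon. At the transition state the reacting atoms form a ring of five atoms in every member, and the labels of these atoms are shared by all five.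

What varies is the group on the methylene carbon, one atom away from C5. The atoms that react carry no change of their own. In the 2-methoxyphenyl member, `C#CCc1ccccc1OC`, a benzene ring stands on the methylene carbon, with the methoxy group at the ortho position of that ring. In `C#CCc1cccc(OC)c1` the methoxy group stands at the meta position, and in `C#CCc1ccc(OC)cc1` at the para position. The 3,5-difluorophenyl member, `C#CCc1cc(F)cc(F)c1`, has the benzene ring again, with a fluorine atom at both meta positions and no methoxy group. The (trimethylsilyl)methyl member, `C#CCC[Si](C)(C)C`, has no ring on that carbon: a second methylene carbon comes next, and it bears a silicon atom with three methyl groups.

As drawn, the members fall into three groups. The three methoxyphenyl members differ in the place of one methoxy group. The 3,5-difluorophenyl member shares their ring and carries other atoms on it. The (trimethylsilyl)methyl member stands alone, with silicon in the chain. Three questions open up from this. Does the place of the methoxy group show in the barrier? Where does the ring with two fluorine atoms come out? Does the member without a ring stand apart?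

Energies enter here, and the level is ωB97M-V/def2-TZVP//B3LYP-D3(BJ)/def2-SVP in the gas phase, the energies are given in electronic energy and a barrier is counted from the separated molecules, unless something else is named.

Two of the methoxyphenyl members can be set side by side at once: the barrier in electronic energy above the separated molecules at ωB97M-V/def2-TZVP//B3LYP-D3(BJ)/def2-SVP in the gas phase for the 3-methoxyphenyl member, 28.8 kcal/mol, and that for the 2-methoxyphenyl member, 27.9 kcal/mol, are about the same. The remaining methoxyphenyl member meets the member without a ring: the barrier in electronic energy above the separated molecules at ωB97M-V/def2-TZVP//B3LYP-D3(BJ)/def2-SVP in the gas phase for the 4-methoxyphenyl member, 28.7 kcal/mol, and that for the (trimethylsilyl)methyl member, 28.4 kcal/mol, are about the same. The structure with two fluorine atoms has a barrier for the 3,5-difluorophenyl member of 29.1 kcal/mol in electronic energy above the separated molecules at ωB97M-V/def2-TZVP//B3LYP-D3(BJ)/def2-SVP in the gas phase. Over all five members the calculation finds a range of 1.2 kcal/mol between the lowest and the highest value of the barrier in electronic energy above the separated molecules at ωB97M-V/def2-TZVP//B3LYP-D3(BJ)/def2-SVP in the gas phase in the series.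

Which other quantity changes from member to member along with these barriers? The reaction energy comes up for inspection, as it compares the two sides of the drawn equation. In rising order of the reaction energy in electronic energy between the separate, relaxed molecules of the two sides at ωB97M-V/def2-TZVP//B3LYP-D3(BJ)/def2-SVP in the gas phase: the 2-methoxyphenyl member, -46.7 kcal/mol; the 3-methoxyphenyl member, -45.6 kcal/mol, and the (trimethylsilyl)methyl member, -45.4 kcal/mol, and the 4-methoxyphenyl member, -45.4 kcal/mol, and the 3,5-difluorophenyl member, -45.3 kcal/mol, about the same.

The next question concerns the transition state itself: how far have the two new bonds come there? For this question, the charges are IAO charges and the bond orders are of Wiberg's kind, in the IAO basis, at B3LYP-D3(BJ)/def2-SVP. In the member with the ortho methoxy group, O4-C8 stands at 24% of its change in bond order at the transition state of the 2-methoxyphenyl member, and N9-C5 stands at 29% of its change in bond order. Moving the methoxy group to the meta position gives this picture: O4-C8 stands at 25% of its change in bond order at the transition state of the 3-methoxyphenyl member, and N9-C5 stands at 30% of its change in bond order. With the two fluorine atoms on the ring, O4-C8 stands at 25% of its change in bond order at the transition state of the 3,5-difluorophenyl member, and N9-C5 stands at 30% of its change in bond order. In the member that carries silicon, O4-C8 stands at 25% of its change in bond order at the transition state of the (trimethylsilyl)methyl member, and N9-C5 stands at 30% of its change in bond order. For the whole series, the transition state is early in all five members.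

How long is the contact between the oxygen end of the chain and the terminal carbon? The optimised structures have an O4-C8 distance of 2.13 Å at the transition state of the 2-methoxyphenyl member and an O4-C8 distance of 2.12 Å at the transition state of the 3-methoxyphenyl member. The other three members have an O4-C8 distance of 2.12 Å at the transition state of the 4-methoxyphenyl member, an O4-C8 distance of 2.12 Å at the transition state of the 3,5-difluorophenyl member and an O4-C8 distance of 2.12 Å at the transition state of the (trimethylsilyl)methyl member.

And the charge on the terminal carbon, the atom that bears the hydrogen? Among the methoxyphenyl members, the structures carry a charge of -0.17 e on C8 at the transition state of the 3-methoxyphenyl member, a charge of -0.17 e on C8 at the transition state of the 2-methoxyphenyl member and a charge of -0.17 e on C8 at the transition state of the 4-methoxyphenyl member. The two remaining members carry a charge of -0.16 e on C8 at the transition state of the 3,5-difluorophenyl member and a charge of -0.18 e on C8 at the transition state of the (trimethylsilyl)methyl member.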